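`[BH3-:9][NH3+:7].COC(=O)C[N:8]=[C:3](C)C>>[BH2:9][NH2:7].COC(=O)C[NH:8][CH:3](C)C`

`[BH3-:9][NH3+:7].C[C:3](C)=[N:8]c1ccc(C#N)cc1>>[BH2:9][NH2:7].C[CH:3](C)[NH:8]c1ccc(C#N)cc1`

One class holds both reactions shown: taken from left to right as drawn, either one is a transfer of two hydrogens from an amine borane to an imine.

The single change between the (methoxycarbonyl)methyl member and the 4-cyanophenyl member is the group on N8, which gives each member its name. On the left-hand side of each reaction stand two molecules: the amine borane, common to both members, with H7 on N7 and H9 on B9, and an imine with a double bond between C3 and N8. On the right-hand side stand the molecule of B9 and N7, also common to both members, which holds neither H7 nor H9, and an amine that carries the former H7 on N8 and the former H9 on C3. The right-hand side has two bonds that the left-hand side has not, H7-N8 and H9-C3. Two bonds of the left-hand side are gone, H7-N7 and B9-H9. C3-N8 drops to a single bond. In the (methoxycarbonyl)methyl member, a methylene carbon is bonded to N8 and carries the ester group. In the 4-cyanophenyl member, a carbon of a six-membered ring is bonded to N8, and the cyano group stands on the ring carbon opposite it. On both sides of each reaction, the group is attached directly to N8, an atom whose bonds change, and stands two bonds from C3.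

Right-hand side less left-hand side, taken between the separate, relaxed molecules of the two sides: that is either member's reaction energy; lower means further towards the negative; at 1.0 kcal/mol or less apart, two reaction energies are too close to call; the reaction energies compared are electronic ones, from the single level B3LYP-D3(BJ)/def2-SVP; the same structures, those optimised in the gas phase, are used in both media.

The (methoxycarbonyl)methyl member's reaction energy in the gas phase amounts to -27.9 kcal/mol, the 4-cyanophenyl member's to -30.5 kcal/mol; the 4-cyanophenyl member's reaction energy is the lower of the two, by 2.6 kcal/mol.

The (methoxycarbonyl)methyl member has a reaction energy of -21.4 kcal/mol in a conductor-like polarizable continuum model of toluene, the 4-cyanophenyl member one of -24.9 kcal/mol; the two differ by 3.5 kcal/mol, with the 4-cyanophenyl member the lower.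

The 4-cyanophenyl member's reaction energy less the (methoxycarbonyl)methyl member's equals the energy of an exchange on paper, in which the 4-cyanophenyl member's reaction runs forwards and the (methoxycarbonyl)methyl member's backwards.

Between the gas phase and the conductor-like model of toluene the shifts in reaction energy are +6.5 kcal/mol for the (methoxycarbonyl)methyl member, +5.6 kcal/mol for the 4-cyanophenyl member; the difference reads -2.6 kcal/mol in the gas phase and -3.5 kcal/mol in the conductor-like model of toluene and so changes by 0.9 kcal/mol.

From 126 reactions of this class 152 pairs were formed and counted: 0.3 kcal/mol is the median size of a difference's change, 6.0 kcal/mol that of a reaction energy's shift; in eight pairs out of ten the change is 0.6 kcal/mol or less; a lower member can be named in the gas phase in 96 pairs: in the conductor-like model of toluene the same member is lower in 94, the other in none, and the call is too close in 2; this pair was itself counted for the class.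

If a further pair from the class is to be judged, estimate the difference in the conductor-like model of toluene by the one in the gas phase; eight times out of ten the two lie within 0.6 kcal/mol; in 94 of the 96 ranked pairs the lower member stays the same; one reaction energy alone shifts by 6.0 kcal/mol in the median, at least double the 0.3 kcal/mol of a difference; the accuracy of the continuum model is not what these counts test.

For this pair the rule is off by 0.9 kcal/mol, a miss outside the 0.6 kcal/mol that covers eight pairs in ten; in the gas phase as in the conductor-like model of toluene, the lower reaction energy belongs to the 4-cyanophenyl member.

How often such an estimate holds was counted on some computed cases of the class; for further cases it may hold less often.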